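`C[C@@H:8]1[CH:3]=[C:6](CC#N)[CH2:1][C:2]1=[O:7]>>C/[CH:8]=[CH:3]/[C:6](CC#N)=[CH2:1].[C-:2]#[O+:7]`

`C[C@H:8]1[CH:3]=[C:6](C=O)[CH2:1][C:2]1=[O:7]>>C/[CH:8]=[CH:3]/[C:6](C=O)=[CH2:1].[C-:2]#[O+:7]`

The two reactions shown share their class: either one, taken from left to right as drawn, is a cheletropic loss of carbon monoxide from a cyclic ketone to a diene.

Same frame in both. The left-hand side is one molecule: a five-membered ring of C1, C2, C8, C3 and C6, with the ketone oxygen O7 on C2, a methyl group on C8 and a ring double bond between C3 and C6. The right-hand side is two molecules: an open-chain diene with the carbon sequence C8, C3, C6, C1, and carbon monoxide, made of C2 and O7. Bonds for both members, told once: C8-C2 and C1-C2 break, so C2 keeps no bond to another carbon. C3-C6 drops to a single bond. C8-C3 rises to a double bond, and C6-C1 rises to a double bond too. C2-O7, drawn double on the left, is drawn triple on the right, with a formal minus charge on C2 and a formal plus charge on O7. The one changed group: C6 carries a cyanomethyl group in the cyanomethyl member and a formyl group in the formyl member. That puts the group directly on an atom whose bonds change. On the left, C6 is the ring alkene carbon next to C1, and C1 is bonded to C2. On the right, C6 is an inner diene carbon, bonded to C3 and C1.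

Both reaction energies are defined alike: the difference between the separate, relaxed molecules of the two sides, with the left-hand side subtracted; the four reaction energies are computed at B3LYP-D3(BJ)/def2-SVP for the gas phase; the structures of reactants and products were optimised once, at B3LYP-D3(BJ)/def2-SVP, and their harmonic frequencies come from that level too; a difference of 1.0 kcal/mol or less is too close to call; above that, the lower reaction energy is the more negative or less positive one; in the free energies the temperature is 298.15 K and each molecule is an ideal gas at 1 atm; where one molecule becomes two, vibration is traded for the free motion of a further molecule, and the entropy so gained puts the reaction energy in free energy below the electronic one.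

The cyanomethyl member's reaction energy in electronic energy amounts to 27.4 kcal/mol, the formyl member's to 28.5 kcal/mol, so that the cyanomethyl member lies 1.1 kcal/mol lower.

In free energy the cyanomethyl member shows a reaction energy of 12.7 kcal/mol, the formyl member one of 13.7 kcal/mol; neither is named as the lower, since 1.0 kcal/mol is too close to call.

On paper, the formyl member's reaction forwards and the cyanomethyl member's backwards add up to an exchange, whose energy is the formyl member's reaction energy less the cyanomethyl member's.

As the kind of energy changes, the cyanomethyl member's reaction energy shifts by -14.7 kcal/mol, the formyl member's by -14.8 kcal/mol; the difference between the two changes by 0.1 kcal/mol, from +1.1 kcal/mol to +1.0 kcal/mol.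

For 320 pairs from 264 reactions of the class, 0.3 kcal/mol is the median size of a difference's change, 14.8 kcal/mol that of a reaction energy's shift; in eight pairs out of ten the change is 0.7 kcal/mol or less; for the 192 pairs that can be ranked in electronic energy, the ranking in free energy is the same in 163, reversed in none and too close to call in 29; this pair is part of that count.

For a pair of the class that was not counted, estimate the difference in free energy by the one in electronic energy; eight times out of ten the two lie within 0.7 kcal/mol; of the 192 ranked pairs the ranking survives in 163; single reaction energies are shifted at least twice as much, 14.8 kcal/mol against 0.3 kcal/mol in the median; the 0.7 kcal/mol reflects how the differences scatter, not how accurate the harmonic treatment is.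

Held against that rule, this pair's difference changes by 0.1 kcal/mol, within the rule's 0.7 kcal/mol; the cyanomethyl member lies lower in electronic energy, while in free energy no lower member can be named.

How often such an estimate holds was counted on some computed cases of the class; for further cases it may hold less often.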